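How high is the barrier of this step? Turn first to the drawing: `[Rh+2:5]<-1<-2<-3<-4(<-[cH]5[cH-]4[cH]1[cH]2[cH]35)([O:1]C(C(C)(C)C)=[O:6])<-[n:3]1c2c(non2)nc(c1-c1scc[cH:4]1)O>>[Rh+2:5]<-1<-2<-3<-4<-5(<-[cH]6[cH]5[cH]2[cH]3[cH-]64)([c:4]2ccsc2-c2c(nc3nonc3[n:3]21)O)<-[O:1]=C(C(C)(C)C)[OH:6]`. The origin of the geometries and energies is OrbMol v2, a neural network potential. What do the marks around the metal tell you? Arrows mark atoms through which ligands lend electrons to the metal, and neighbouring carbons with arrows are held side-on as one unit. What sits on the metal? In the starting complex Rh5 holds cyclopentadienyl and pivalate. The five ring carbons of the cyclopentadienyl all lend to Rh5 together, and the pivalate reaches the metal through O1. Its partner O6 hangs off the same carbon by a double bond, with no tie to Rh5, and a tertiary butyl group sits on that carbon's other side.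

A third ligand lends through N3, a nitrogen of a six-membered ring that carries a hydroxyl group and is fused to a five-membered ring of two nitrogens, one oxygen and two carbons. On the carbon beside N3 hangs a thiophene, and C4, the thiophene carbon next to that link, carries H4. At the start C4 is within reach of Rh5, a contact that is not drawn. Which atoms move? In the drawing Rh5-C4 and H4-O6 form while C4-H4 breaks. As drawn, the step is a metalation of an aromatic carbon by rhodium, with the proton passed to a bound carboxylate. In the final form Rh5, N3, C4 and the two link carbons make up a five-membered ring, and O1 sits on the metal as the carbonyl oxygen of pivalic acid, with the former H4 on O6.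

The drawing gives you bonds, and it leaves the charge and the distances open. What charge does the whole carry? The whole is a singly charged cation, computed without a counterion. How does the carbon approach the metal across the three points? In the starting form Rh5-C4 is 2.54 Å, at the top of the barrier 2.23 Å, in the final form 2.02 Å. What happens to the hydrogen on the same path? C4-H4 is 1.08 Å in the starting form and 1.26 Å at the top of the barrier, and H4-O6 passes from 1.42 Å at the top of the barrier to 0.98 Å in the final form. What do the other ligands on the metal do meanwhile? In the starting form Rh5-N3 is 2.11 Å, at the top of the barrier 2.09 Å, in the final form 2.09 Å, and in the starting form Rh5-O1 is 2.02 Å, at the top of the barrier 2.05 Å, in the final form 2.13 Å. What line does the travelling hydrogen take? At the top of the barrier the angle C4-H4-O6 comes to 161°. And what do you find around the metal? At the top of the barrier the angle O1-Rh5-C4 comes to 101°, and at the top of the barrier the angle N3-Rh5-C4 is 77°, in the final form 78°.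

Now for the energies. OrbMol v2 was fitted to ωB97M-V/def2-TZVPD; a small network taught at that level on like steps corrected its electronic energies. Electronic energies include no zero-point energy, and a hydrogen moves in this step. Gas-phase electronic energy is meant, measured from the first minimum. Here is your answer: the step takes a climb of 3.7 kcal/mol to the saddle point. The path started from one starting conformer. The barrier is counted from the form with a free carboxylate arm, not from the chelate. The final form faces a return barrier of 23.9 kcal/mol. Counted from the start, the final form is 20.2 kcal/mol lower. This is one step of the cycle, from a complex taken as already formed.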